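In `CCC[C:3]1=[CH:1][C:9](=O)[C@@H:8]1C>>CCC/[C:3]([CH:1]=[C:9]=O)=[CH:8]/C`, a propyl group sits on C3, and C8 carries a methyl group and one hydrogen and is a stereocentre as drawn. C1 carries one hydrogen, and C9 carries the carbonyl oxygen. The reactant is a ketone with a four-membered carbocycle: C3, C1, C9 and C8 make up the ring, with a double bond between C3 and C1. C8 stands between the carbonyl carbon C9 and the alkene carbon C3. C9-C8 breaks, and the ring opens to a chain. C9-C1 rises to a double bond, and C9 becomes the central carbon of a ketene in the product. C1-C3 drops to a single bond. C3-C8 rises to a double bond, the new alkene of the product. A card (a summary in numbers, counted over reactions of one class) of this reaction's class rests on 41 reactions that we have computed ourselves; each is, as drawn, an electrocyclic ring opening of a cyclobutenone to a vinylketene; without exception they start from a 4-methylcyclobutenone with a group at position 3; for each the path counted is the one that forms the new stereogenic double bond in the (Z) form. At ωB97M-V/def2-TZVP//B3LYP-D3(BJ)/def2-SVP in the gas phase, all energies are electronic; a barrier counts from the minimum at the reactant end of the path. From 27.0 kcal/mol to 31.3 kcal/mol run the middle eight tenths of the card's barriers; the median of all is 27.9 kcal/mol. Tried on its own members, each left out in turn, the median of the others misses the calculated barrier by 1.0 kcal/mol on the mean; 83% of these estimates lie within two kcal/mol. For this reaction, left out of the count, the card says 27.9 kcal/mol. This reaction's barrier from the calculation itself is 31.9 kcal/mol. That lies over the upper end of the span of the card's middle eight tenths. The estimate missed by 4.0 kcal/mol, too low; that is larger than the card's mean error of 1.0 kcal/mol. At the saddle point, C9-C8: between 2.08 Å and 2.12 Å in eight of ten of the card's reactions, 2.09 Å by the card's estimate, 2.09 Å in the calculation.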